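In `C[Si:8](C)(C)[O:2]/[CH:9]=[CH:5]\[C:1](c1ccoc1)=[O:6]>>C[Si:8](C)(C)[O:6]/[C:1](c1ccoc1)=[CH:5]\[CH:9]=[O:2]`, two bonds at silicon have to change: O6-Si8 forms and O2-Si8 breaks. These are the only bonds made or broken outright. Si8 keeps its three methyl groups from one side of the arrow to the other, and the trimethylsilyl group as a whole passes from one oxygen to the other.

The four remaining changes lie in the chain that joins those two oxygens. Read from one end, the chain runs O2, C9, C5, C1, O6, five atoms in all. In the reactant `C[Si:8](C)(C)[O:2]/[CH:9]=[CH:5]\[C:1](=[O:6])c1ccoc1`, O2 is singly bound to C9, C9 and C5 share a double bond, C5 is singly bound to C1, and C1 and O6 form the carbonyl group of a ketone. The product `C[Si:8](C)(C)[O:6]/[C:1](=[CH:5]\[CH:9]=[O:2])c1ccoc1` has the opposite arrangement along the same chain. C1-C5 rises to a double bond and C9-O2 rises to a double bond. O6-C1 drops to a single bond and C5-C9 drops to a single bond.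

Every link of the chain thus changes its drawn order, and the carbon skeleton stays intact. The silyl enol ether at O2 and the ketone at C1 become a silyl enol ether at O6 and an aldehyde at C9. C5 and C9 each carry one hydrogen on both sides, and the five-membered furan ring stands on C1 throughout, with none of its bonds among those that change. As drawn, O2 and C1 lie on the same side of the double bond in the reactant, and O6 and C9 lie on the same side of the double bond in the product.

Energies are electronic, at B3LYP-D3(BJ)/def2-SVP; the barrier is counted from the minimum at the reactant end of the path; each number in a solvent rests on single points at the gas-phase geometries and is set against the gas phase; 0.5 kcal/mol or less counts as about the same. For this passage of silicon from O2 to O6, the calculation finds a barrier of 10.4 kcal/mol in the gas phase. Acetonitrile lowers the barrier by 0.1 kcal/mol in the conductor-like model and lowers it by 0.4 kcal/mol in SMD: both count as about the same as in the gas phase. Toluene lowers the barrier by 0.1 kcal/mol in the conductor-like model and lowers it by 0.3 kcal/mol in SMD: both count as about the same as in the gas phase. Acetonitrile and toluene leave the barrier about where the other does, 0.0 kcal/mol apart, both in the conductor-like model. Charges are IAO charges. The labelled atoms are, as drawn, the two oxygens O2 and O6, the three chain carbons C1, C5 and C9, and the silicon Si8; at them O6-Si8 forms, O2-Si8 breaks, C1-C5 and C9-O2 rise to double bonds, and O6-C1 and C5-C9 drop to single bonds. Signs aside, the labelled atoms bear about as much charge at the transition state as at the reactant end of the path. Of every 100 steps computed alike whose labelled atoms bear about as much charge, signs aside, at the transition state, acetonitrile in the conductor-like model lowers the barrier in 46, leaves it about the same in 36 and raises it in 18: this step is one of the 36 with about the same barrier; in SMD acetonitrile leaves this step's barrier about the same.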